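Which bonds have to be made and broken in `CC(C)(C1CCC1)[C:7]#[CH:3].Cl[B:4](Cl)[Cl:1]>>CC(C)(C1CCC1)/[C:7](=[CH:3]/[Cl:1])[B:4](Cl)Cl`? C7-B4 forms, C3-Cl1 forms and B4-Cl1 breaks, while C7-C3, drawn triple on the left, stands double on the right. The quaternary carbon carries two methyl groups and a four-membered ring. That carbon is attached to C7, and C3 bears the terminal hydrogen. The step drawn here, read from left to right, is a haloboration of an alkyne, boron and the halogen adding to one side over four centres.

What has to be known before anyone quotes a barrier for this step? How high does the saddle point lie, counted from where, and with which method? Does the number change with the starting point, the method or the medium? An answer needs its terms: unless the sentence names something else, read every energy as electronic energy at ωB97M-V/def2-TZVP on geometries from B3LYP-D3(BJ)/def2-SVP in the gas phase and every barrier as measured from the separated molecules. On those terms the step has an 18.0 kcal/mol barrier in electronic energy above the separated molecules at ωB97M-V/def2-TZVP//B3LYP-D3(BJ)/def2-SVP in the gas phase.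

But a barrier is a difference, and a difference has two ends. What stands at the bottom end? The two partners also form a complex, a minimum at the reactant end of the path and a starting point of its own. The calculation assigns that minimum a 22.3 kcal/mol barrier in electronic energy above the complex of the two partners at ωB97M-V/def2-TZVP//B3LYP-D3(BJ)/def2-SVP in the gas phase. How far apart do the two zeros lie on the level that produced the geometries? Counted from the complex of the two partners the barrier in electronic energy at B3LYP-D3(BJ)/def2-SVP in the gas phase is 6.8 kcal/mol higher than counted from the separated molecules. Keep basis-set superposition in mind: with a double-zeta basis, partners that sit close use each other's basis functions, so the complex and the saddle point both come out a few kcal/mol too low relative to the separated molecules.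

Next question: what does the method alone do, with every structure kept in place? The barrier in electronic energy above the separated molecules in the gas phase, always with the saddle point and the minima on both sides as optimised at B3LYP-D3(BJ)/def2-SVP, comes to 12.7 kcal/mol at B3LYP-D3(BJ)/def2-SVP, 23.7 kcal/mol at B3LYP/6-31G(d), 15.3 kcal/mol at ωB97X-D/def2-SVP and 18.0 kcal/mol at ωB97M-V/def2-TZVP. How large is each shift against the level of the geometries? With B3LYP-D3(BJ)/def2-SVP as the reference, B3LYP/6-31G(d)//B3LYP-D3(BJ)/def2-SVP gives a barrier, counted from the separated molecules, that is 11.0 kcal/mol higher, in electronic energy in the gas phase. With B3LYP-D3(BJ)/def2-SVP as the reference, ωB97X-D/def2-SVP//B3LYP-D3(BJ)/def2-SVP gives a barrier, counted from the separated molecules, that is 2.6 kcal/mol higher, in electronic energy in the gas phase.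

One variable remains, the surrounding medium, so what does a continuum around the molecules change? The barrier, counted from the separated molecules, falls by 3.8 kcal/mol on the way from the gas phase into a conductor-like polarizable continuum model of acetonitrile, at B3LYP-D3(BJ)/def2-SVP, in electronic energy, and the barrier, counted from the separated molecules, falls by 3.9 kcal/mol on the way from the gas phase into the SMD (solvation model based on density) continuum model of acetonitrile, at B3LYP-D3(BJ)/def2-SVP, in electronic energy. The barrier, counted from the separated molecules, falls by 2.0 kcal/mol on the way from the gas phase into a conductor-like polarizable continuum model of toluene, at B3LYP-D3(BJ)/def2-SVP, in electronic energy, and the barrier, counted from the separated molecules, falls by 1.4 kcal/mol on the way from the gas phase into the SMD (solvation model based on density) continuum model of toluene, at B3LYP-D3(BJ)/def2-SVP, in electronic energy.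

Where does the path end? The step ends with a -7.9 kcal/mol reaction energy in electronic energy between the minima at the two ends of the path at ωB97M-V/def2-TZVP//B3LYP-D3(BJ)/def2-SVP in the gas phase. The path also shows a -9.4 kcal/mol reaction energy in electronic energy between the minima at the two ends of the path at B3LYP-D3(BJ)/def2-SVP in the gas phase.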